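Notes for later, step to work through: `CC[C:1]#[N+:6][CH2-:2].Clc1cccc([C:3]#[N:4])c1>>CC[C:1]1=[N:6][CH2:2][N:4]=[C:3]1c1cccc(Cl)c1`. Partner A is `[CH2-:2][N+:6]#[C:1]CC`, which bears C1, C2 and N6, and partner B is `[N:4]#[C:3]c1cccc(Cl)c1`, which bears C3 and N4. Frontier orbitals come up front. Partner A has the HOMO of partner A at -5.3 eV at B3LYP-D3(BJ)/def2-SVP and the LUMO of partner A at -0.1 eV at B3LYP-D3(BJ)/def2-SVP. Partner B has the HOMO of partner B at -7.4 eV at B3LYP-D3(BJ)/def2-SVP and the LUMO of partner B at -1.9 eV at B3LYP-D3(BJ)/def2-SVP. Which pairing of filled and empty orbital lies closer? The gap from the HOMO of partner A to the LUMO of partner B at B3LYP-D3(BJ)/def2-SVP, 3.4 eV, is smaller than the gap from the HOMO of partner B to the LUMO of partner A at B3LYP-D3(BJ)/def2-SVP, 7.3 eV.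

As drawn, from left to right, this step is a 1,3-dipolar cycloaddition of a nitrile ylide to a nitrile.

Now the drawing. C1 carries the ethyl group, N6 links C1 to the methylene end C2, and C3 carries the chlorophenyl ring. Two bonds form: C1-C3 and C2-N4. The triple bond drawn between C3 and N4 is a double bond in the product, and so is the triple bond drawn between C1 and N6. The product has a five-membered ring. Open questions: how long are the new bonds at the saddle point, how much bond order has each gained, and which way does charge move?

The optimised structure has C1-C3 at 2.24 Å and C2-N4 at 2.44 Å at the transition state. The charges are IAO charges and the bond orders are of Wiberg's kind, in the IAO basis, at B3LYP-D3(BJ)/def2-SVP. At that geometry the forming bonds stand at a C1-C3 bond order of 0.28 at the transition state and a C2-N4 bond order of 0.21. The two forming bonds have made 23% of their change in bond order on average, and the saddle point is early. The path has a single stage. What motion carries the atoms across? The saddle point has a single imaginary frequency of 278i cm-1. C1-C3 makes up 46% of the stretching of the two forming bonds in the imaginary mode, and C2-N4 makes up 54% of the stretching of the two forming bonds in the imaginary mode.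

Which partner gives up charge on the way there? Partner A has given up 0.21 e of charge at the transition state, and partner B has taken up 0.21 e of charge at the transition state.

Now the energies. What follows is free energy (low modes after Grimme, 1 M) at ωB97X-D/def2-TZVP on geometries from B3LYP-D3(BJ)/def2-SVP in the gas phase wherever nothing else is named, with each barrier counted from the separated molecules. What does bending each partner into shape cost? The electronic distortion energy of partner B at B3LYP-D3(BJ)/def2-SVP in the gas phase, 9.2 kcal/mol, is smaller than that of partner A, 11.0 kcal/mol. The 11.0 kcal/mol of electronic energy to distort partner A, the 9.2 kcal/mol of electronic energy to distort partner B and the electronic interaction energy of -16.4 kcal/mol between them add up to the barrier of 3.8 kcal/mol in electronic energy above the separated molecules at B3LYP-D3(BJ)/def2-SVP in the gas phase.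

How high is the climb in free energy? The calculation gives a barrier of 20.2 kcal/mol in free energy (low modes after Grimme, 1 M) above the separated molecules at ωB97X-D/def2-TZVP//B3LYP-D3(BJ)/def2-SVP in the gas phase. And where does the step end? Computed for the two sides is a -47.4 kcal/mol reaction energy in free energy (low modes after Grimme, 1 M) between the separate, relaxed molecules of the two sides at ωB97X-D/def2-TZVP//B3LYP-D3(BJ)/def2-SVP in the gas phase.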